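Which groups sit on or next to the reacting atoms? The step as drawn runs `[CH:9]#[N+:1][NH-:2].COB(OC)/[CH:3]=[CH:6]/C>>COB(OC)[C@@H:3]1[CH:9]=[N:1][NH:2][C@H:6]1C`.

Take the molecule on the left first, `[CH:9]#[N+:1][NH-:2]`. C9 carries one hydrogen and is joined by a triple bond to N1. N1 carries the formal positive charge and bears no hydrogen, and its other neighbour is N2. N2 carries the formal negative charge and one hydrogen. The chain of these three atoms is the whole molecule, and hydrogen is all that either end bears.

What does the second molecule, `C/[CH:6]=[CH:3]/B(OC)OC`, bring? C3 and C6 are the two carbons of its double bond, which is drawn trans. C3 carries one hydrogen and a boron atom, and that boron bears two methoxy groups. C6 carries one hydrogen and a methyl group. One end of the double bond therefore holds boron, the other a methyl group.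

What kind of step joins these two molecules?

As drawn, from left to right, this step is a 1,3-dipolar cycloaddition of a nitrile imine to an alkene.

Which new bonds appear? Two bonds form: C9-C3 and N2-C6. C9 thus joins the carbon that bears boron, and N2 joins the carbon that bears the methyl group.

What becomes of the bonds already present? C3-C6 drops to a single bond. C9-N1, a triple bond on the left, stands as a double bond on the right. N1-N2 is drawn single on both sides. The formal charges on N1 and N2 are absent from the product as drawn.

What does the product look like? It is a five-membered ring that reads C3, C9, N1, N2, C6 and back to C3. The boron with its two methoxy groups stays on C3, and the methyl group stays on C6. C9 and N2 each keep their hydrogen. C3 and C6 are drawn as stereocentres with a defined configuration.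

What lies between the two ends? At the saddle point the reacting atoms form a ring of five atoms. The two bonds to trace along the path, from that saddle point down to both ends, are C9-C3 and N2-C6.

Energies are electronic, at B3LYP-D3(BJ)/def2-SVP in the gas phase, counted from the complex of the two partners; how far a bond has come means the share made of its change in Wiberg bond order between the path's two ends. The step has a barrier of 10.6 kcal/mol and a reaction energy of -51.3 kcal/mol. The saddle point has C9-C3 at 2.40 Å (bond order 0.22) and N2-C6 at 2.29 Å (bond order 0.26). At the saddle point the two forming bonds have come 24% of their way on the mean; its class, 273 steps computed alike, has a median of 23%, with eight of ten from 19% to 26%: this step lies inside that span. Cut in two at their median reaction energy, -56.0 kcal/mol, these steps part so: the more downhill half has its saddle points at a median of 22%, the other half at 25%: in this class the bonds have come less far at the saddle points of the more downhill steps; this step is of the less downhill half. From class to class: of the 87 classes computed alike, the third whose median reaction energies are the most downhill (-107.9 kcal/mol to -31.5 kcal/mol) has its classes' saddle points at a median of 27%, the middle third 39%, the third at the uphill end (-9.5 kcal/mol to +39.7 kcal/mol) 51%; this step's class, at -56.0 kcal/mol, is of the first third; for related steps textbooks know this direction, the more downhill the earlier the saddle point, as the Hammond postulate. In this step's class the bonds have come within 4 points of the class's median in eight of ten or more of the steps: so much to allow for on a next step of the class; less far the more downhill that next step is.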